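Note to self on the internal hydrogen shuffle of `CC(N)C(C)CC=O` to `[H]/N=C(\C)C(C)CCO`. What the forecaster could see: the two drawn structures, the list of bonds that change, the method and the medium. What it lacked: every number of the calculation.

Reading the structures is simple enough. The labelled reaction is `CC(C[CH:4]=[O:1])[CH:6](C)[NH2:7]>>[H]/[N:7]=[C:6](\C)C(C)C[CH2:4][OH:1]`. H6 sits on C6, the carbon that carries the amino group, and it ends up on the aldehyde carbon C4. H7 sits on N7 and ends up on the carbonyl oxygen O1. In bond terms, C4-H6 forms and O1-H7 forms. C6-H6 breaks and N7-H7 breaks. C6-N7 rises to a double bond, and C4-O1 drops to a single bond. An amine and an aldehyde go in; an imine and an alcohol come out, all inside one molecule.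

Now the forecast. The forecaster pictured both hydrogens moving in a single event, H6 as a hydride and H7 as a proton. It reasoned that the hydride transfer would be the hard part, since the amine carbon should be only a modest hydride donor and the aldehyde only a modest acceptor. With neither solvent nor catalyst to help, the forecaster expected a barrier above what pericyclic reactions usually show. The forecaster judged the two sides to be roughly balanced in energy, so the transition state should lie near the middle of the path. The hydride was expected to be about midway across there, with the new bond to C4 still long. The forecaster thought the proton would trail, since oxygen should become basic only as the hydride arrives, so the bond from N7 to H7 was expected to be moderately stretched.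

On to the calculation, geometry to begin with. At the saddle point the reacting atoms form a ring of six atoms. For the hydride, the optimised structure has a C4-H6 distance of 1.28 Å at the transition state, next to a C6-H6 distance of 1.59 Å. The forecast of 1.40 Å for C4-H6 is 0.12 Å longer than the calculated value and counts as a hit. For the proton, the same structure shows an N7-H7 distance of 1.10 Å and an O1-H7 distance of 1.49 Å. On that nitrogen end: the forecast of 1.20 Å for N7-H7 is 0.10 Å longer than the calculated value and counts as a hit.

How far has each bond come? A convention is needed here: the bond orders are of Wiberg's kind, in the IAO basis and the charges are IAO charges, at B3LYP-D3(BJ)/def2-SVP. For the hydride pair, C6-H6 stands at 68% of its change in bond order at the transition state, and C4-H6 stands at 63% of its change in bond order. For the proton pair, N7-H7 stands at 27% of its change in bond order, and O1-H7 stands at 26% of its change in bond order. Over the set, the four forming and breaking bonds have made 46% of their change in bond order on average. As to where the saddle point sits, the blind forecast that the transition state would be central holds: the transition state is central.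

Energies close the note, with one more convention: unless something else is named, an energy here is an electronic energy at M06-2X/def2-TZVP on geometries from B3LYP-D3(BJ)/def2-SVP in the gas phase, and a barrier is counted from the minimum at the reactant end of the path. The two ends of the path are separated by a reaction energy of -3.1 kcal/mol in electronic energy between the minima at the two ends of the path at M06-2X/def2-TZVP//B3LYP-D3(BJ)/def2-SVP in the gas phase. The climb to the saddle point is a barrier in electronic energy above the minimum at the reactant end of the path at M06-2X/def2-TZVP//B3LYP-D3(BJ)/def2-SVP in the gas phase that comes to 42.5 kcal/mol. The blind forecast of 40.0 kcal/mol for the barrier in electronic energy above the minimum at the reactant end of the path at M06-2X/def2-TZVP//B3LYP-D3(BJ)/def2-SVP in the gas phase lies 2.5 kcal/mol under the calculated value.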